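As drawn in `C[C:6](C)=[N+:5]=[N-:7].C/[CH:3]=[CH:8]/CO>>C[C:6]1(C)[N:5]=[N:7][C@@H:8](CO)[C@@H:3]1C`, C6 carries two methyl groups and is doubly bonded to N5, and N5 is doubly bonded to the terminal N7. N5 bears a formal positive charge and N7 a formal negative charge, and the three atoms C6, N5 and N7 make up a diazo unit with a carbon at one end and a nitrogen at the other. The partner is an alkene: C3 carries a methyl group and one hydrogen, C8 a hydroxymethyl group and one hydrogen, and the two groups stand trans across the double bond C3-C8.

Which atoms are joined in the product? There C6 is bonded to C3 and N7 to C8, and the two ends of the diazo unit have thus met the two ends of the double bond. The alkene ends differ, so this pairing is a feature of the drawn product: the carbon with two methyl groups stands next to the carbon with one methyl group, and the nitrogen end stands next to the carbon with the hydroxymethyl group. Two bonds form, C6-C3 and N7-C8. C6-N5 drops to a single bond, and C3-C8 drops to a single bond. No bond breaks, and all of these changes belong to the same step. The nitrogen-nitrogen double bond is drawn in reactant and product alike, and N5 and N7 carry no formal charge in the product. The product is a five-membered ring with the atoms C6, N5, N7, C8 and C3 in that sequence. C3 and C8 are stereocentres as drawn in the product. No bond within the hydroxymethyl group or the three methyl groups changes. How high is the barrier to this step?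

Each number in a solvent rests on single points at the gas-phase geometries, in electronic energy at B3LYP-D3(BJ)/def2-SVP, and is set against the gas phase; the barrier is counted from the complex of the two partners; up to 0.5 kcal/mol counts as about the same. For this step the calculation gives a barrier of 17.9 kcal/mol in the gas phase. The conductor-like model raises the barrier by 0.5 kcal/mol in acetonitrile and raises it by 0.3 kcal/mol in toluene: both count as about the same as in the gas phase. SMD raises the barrier by 0.5 kcal/mol in acetonitrile and raises it by 0.4 kcal/mol in toluene: both count as about the same as in the gas phase. Which of the two continuum models is used, the conductor-like one or SMD, moves the barrier by no more than 0.5 kcal/mol for either solvent. The charges are IAO charges. The labelled atoms are the diazo carbon C6, the nitrogens N5 and N7, and the alkene carbons C3 and C8; C6-C3 and N7-C8 are the new bonds at them, and C6-N5 and C3-C8 drop to single bonds. The labelled atoms bear 0.12 e less charge, whatever its sign, at the transition state than at the reactant end of the path. In every 100 steps computed alike whose labelled atoms bear over 0.10 e less charge, signs aside, at the transition state, acetonitrile in the conductor-like model lowers the barrier in 31, raises it in 33 and leaves it about the same in 36: this step belongs to the 36 with about the same barrier; in SMD acetonitrile leaves this step's barrier about the same.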